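Start with what sits where. The nitrone `C/[N+:3]([O-:4])=[CH:9]/C1CC1` has a methyl group and O4 on N3, and N3 is double-bonded to C9, which carries a cyclopropyl group and one hydrogen. The alkyne `COC[C:2]#[C:5]C` has a methoxymethyl group on C2 and a methyl group on C5, with C2 and C5 joined by the triple bond. The ends of the nitrone are O4 and C9; the ends of the alkyne are C2 and C5. Each alkyne end carries a carbon substituent, and the two substituents are unlike.

Each end of the nitrone has to find an end of the alkyne, and there are two ways to pair them. Path 2 is `C/[N+:3]([O-:4])=[CH:9]/C1CC1.COC[C:2]#[C:5]C>>COC[C:2]1=[C:5](C)[O:4][N:3](C)[C@@H:9]1C1CC1`: C9-C2 forms and O4-C5 forms, giving `COC[C:2]1=[C:5](C)[O:4][N:3](C)[C@@H:9]1C1CC1`. Path 1 pairs them the other way round: C9-C5 forms and O4-C2 forms, giving `COC[C:2]1=[C:5](C)[C@@H:9](C2CC2)[N:3](C)[O:4]1`. Both products hold a five-membered ring, with the methyl group still on N3 and the cyclopropyl group still on C9. In both, C9-N3 drops to a single bond and C2-C5 drops to a double bond. On path 2, O4 ends up on the methyl-bearing alkyne carbon and C9 on the carbon with the methoxymethyl group; on path 1 these two are swapped.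

From the structures alone the forecaster reasoned that the electronic bias of the alkyne would be weak. It thought that both alkyne substituents were alkyl-like and that the pull of the methoxymethyl group was mild. The forecaster pictured C9 as the more encumbered end of the nitrone and O4 as bare. It judged that the methoxymethyl group on C2 would take up more room than the methyl group on C5. It reasoned that path 1 would bring C9 to C5 and let O4 approach C2. The forecaster argued that O4 should be the more nucleophilic end of the nitrone and, probably mistakenly, that C2 should be the slightly more electrophilic alkyne carbon (the methoxymethyl group tends to give that role to the far carbon, C5). It thought that both effects would point toward path 1. The forecaster expected that path 1 would have the lower barrier and put a figure on the gap.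

Unless something else is named, barriers are counted from the separated molecules and given in electronic energy, in the gas phase, at ωB97M-V/def2-TZVP//B3LYP-D3(BJ)/def2-SVP. The blind forecast that path 1 would have the lower barrier does not hold: the barrier in electronic energy above the separated molecules at ωB97M-V/def2-TZVP//B3LYP-D3(BJ)/def2-SVP in the gas phase on path 1, 14.1 kcal/mol, is higher than that on path 2, 11.1 kcal/mol. On the size of the gap, the blind forecast of 1.5 kcal/mol for the gap by which path 1 would lie below the other, both barriers taken in electronic energy above the separated molecules at ωB97M-V/def2-TZVP//B3LYP-D3(BJ)/def2-SVP in the gas phase, came out 4.5 kcal/mol too large.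

At the fork, path 2 is favoured over path 1, of the paths computed. In the calculation, the barrier in electronic energy above the separated molecules at ωB97M-V/def2-TZVP//B3LYP-D3(BJ)/def2-SVP in the gas phase of path 1 lies 3.0 kcal/mol above that of path 2.

What goes on at the two saddle points? On either path the reacting atoms form a ring of five atoms at the transition state. For the atoms and bonds there, the charges are IAO charges and the bond orders are of Wiberg's kind, in the IAO basis, at B3LYP-D3(BJ)/def2-SVP. The transition state is early in both paths. Side by side, the two paths are about the same in the mean share of their change in bond order that the two forming bonds have made, the charge on C9, the charge on O4 and the synchronicity, all at the transition state.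

Left to look at: the alkyne carbons. On path 2 the carbon meeting C9 is C2; on path 1 it is C5. Path 2 shows C2 with a charge of -0.16 e at the transition state of path 2 and C5 with a charge of 0.02 e. Path 1 shows C5 with a charge of -0.10 e at the transition state of path 1 and C2 with a charge of -0.02 e.

Now the far side of the saddle points, the two ring products. The reaction energy in electronic energy between the separate, relaxed molecules of the two sides at ωB97M-V/def2-TZVP//B3LYP-D3(BJ)/def2-SVP in the gas phase on path 1, -48.9 kcal/mol, is higher than that on path 2, -51.9 kcal/mol.

One final check, with the functional used for the geometries: the barrier in electronic energy above the separated molecules at B3LYP-D3(BJ)/def2-SVP in the gas phase on path 1, 9.4 kcal/mol, is higher than that on path 2, 6.0 kcal/mol.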